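`C[B@H-:4](c1ccc(Br)cc1)[N+:7](C)=[CH2:3]`

Notes for later, so I can pick this step up cold. Reading the left side as drawn: B4 carries a methyl group, a bromophenyl ring, H4 and N7, four neighbours in all. N7 carries a second methyl group, B4 and C3, and C3 is a methylene end joined to N7 by a double bond. B4 is drawn with a minus sign, N7 with a plus sign. H4 is the one hydrogen on boron, and B4 and C3 both hang on N7. The whole step as drawn: `C[B@H-:4](c1ccc(Br)cc1)[N+:7](C)=[CH2:3]>>C[B:4](c1ccc(Br)cc1)[N:7](C)[CH3:3]`

The step drawn here, read from left to right, is a hydride shift from boron to carbon in the Lewis adduct of a borane and an imine. The step starts from the Lewis adduct of the borane and the imine, and the B-N bond stays; the saddle point and the path are computed here for that adduct alone, in the gas phase.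

Compare the two sides atom by atom. H4 has moved from B4 to C3, so H4-C3 forms and B4-H4 breaks. C3-N7 drops to a single bond, and C3 is now a methyl group on N7. On the right, N7 has B4 and two methyl groups as its three neighbours. B4 keeps its methyl group and its ring and is left with three neighbours as well. The bromophenyl ring is drawn alike on both sides, bromine included. Both signs are gone on the right, on B4 and on N7. The B4-N7 link is drawn single on both sides. What is open now is the path.

Conventions, once: the setting, unless another is named: electronic energy, B3LYP-D3(BJ)/def2-SVP, the gas phase, with a barrier measured from the minimum at the reactant end of the path. Bond orders are Wiberg bond orders in the IAO basis and charges are IAO charges.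

The atoms to watch along the path are H4, B4 and C3. 3% into the stretch of the path in which the bonds change, the electronic energy at B3LYP-D3(BJ)/def2-SVP in the gas phase stands at 28.2 kcal/mol above the minimum at the reactant end of the path; H4-C3 is 2.12 Å long (bond order 0.04), B4-H4 is 1.24 Å long (0.87).

Where on the path does the transition state lie? The transition state is reached at 24% of the stretch of the path in which the bonds change. And how much of the bond change has been made at that saddle point? The two forming and breaking bonds have made 17% of their change in bond order at the transition state, on average: by that measure (under 40% early, over 60% late) it is early; where it lies on the way, in per cent of the stretch, is another measure. How high does the saddle point stand? The climb comes out as a 29.7 kcal/mol barrier above the minimum at the reactant end of the path, in electronic energy at B3LYP-D3(BJ)/def2-SVP in the gas phase. Right beside it stands a 29.0 kcal/mol barrier above the minimum at the reactant end of the path, in electronic energy at ωB97M-V/def2-TZVP//B3LYP-D3(BJ)/def2-SVP in the gas phase.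

Along the path the bonds change in one stage. Past the saddle point, back to the same three atoms: H4, B4 and C3. 73% into the stretch of the path in which the bonds change, the electronic energy at B3LYP-D3(BJ)/def2-SVP in the gas phase stands at 11.2 kcal/mol above the minimum at the reactant end of the path; H4-C3 is 1.16 Å long (bond order 0.76), B4-H4 is 1.67 Å long (0.15). The path goes on beyond the point at 73% of that stretch: the energy there is still 43.8 kcal/mol above the minimum at the product end of the path. The step as a whole comes with a -32.6 kcal/mol reaction energy between the minima at the two ends of the path, in electronic energy at B3LYP-D3(BJ)/def2-SVP in the gas phase.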